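Start with what each reacting atom carries. In the azide `C=CC[N:1]=[N+:6]=[N-:4]`, N1 bears the allyl group through its methylene carbon, N6 stands in the middle of the chain, and N4 is the terminal nitrogen with nothing else attached. As drawn, N6 has a formal plus charge and N4 a formal minus charge. In the alkyne `C[C:7]#[C:9]c1ccco1`, the triple bond runs between C7 and C9. C7 carries a methyl group. C9 carries a furan ring, joined through the ring carbon next to the ring oxygen. The allyl double bond and the furan ring lie outside the set of reacting atoms.

What are the ways to join these two molecules? The two azide ends differ, and so do the two alkyne carbons, which leaves two pairings. On path 2, `C=CC[N:1]=[N+:6]=[N-:4].C[C:7]#[C:9]c1ccco1>>C=CC[n:1]1[n:6][n:4][c:7](C)[c:9]1-c1ccco1`, N1-C9 forms and N4-C7 forms. The furan ring then stands on the ring carbon bonded to the allyl-bearing N1, and the methyl group stands on the carbon bonded to N4, as in `C=CCn1nnc(C)c1-c1ccco1`. On path 1, `C=CC[N:1]=[N+:6]=[N-:4].C[C:7]#[C:9]c1ccco1>>C=CC[n:1]1[n:6][n:4][c:9](-c2ccco2)[c:7]1C`, N1-C7 forms and N4-C9 forms. There the methyl group ends up beside N1 and the furan ring beside N4, as in `C=CC[n:1]1[n:6][n:4][c:9](-c2ccco2)[c:7]1C`. Each product has a five-membered ring made of N1, N6, N4, C7 and C9. The bonds N1-N6, N6-N4 and C7-C9 are present in the starting molecules and stay as bonds of the new ring.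

What can the structures say about the pairing? The forecaster mistook N4 for the more nucleophilic end of the azide and N1 for the more electrophilic end, though in an azide the substituted nitrogen is the more nucleophilic and the terminal nitrogen the more electrophilic. It thought that the furan ring would polarise the alkyne and that C9 would bear partial positive character. The forecaster reasoned that N4 paired with C7 and N1 paired with C9 would give the better overlap of frontier orbitals. It argued that the furan ring would also stabilise the developing charge at C9. The forecaster expected a penalty on path 2 for placing the furan ring next to N1. It judged that the electronic match would outweigh this penalty. The forecaster expected that path 2 would have the lower barrier.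

Energies are given in electronic energy at ωB97M-V/def2-TZVP//B3LYP-D3(BJ)/def2-SVP in the gas phase and a barrier is counted from the separated molecules, unless something else is named. Now the two barriers. The blind forecast that path 2 would have the lower barrier does not hold: the barrier in electronic energy above the separated molecules at ωB97M-V/def2-TZVP//B3LYP-D3(BJ)/def2-SVP in the gas phase on path 1, 18.7 kcal/mol, and that on path 2, 19.6 kcal/mol, are about the same.

What separates the two paths in energy? As a gap, the barrier in electronic energy above the separated molecules at ωB97M-V/def2-TZVP//B3LYP-D3(BJ)/def2-SVP in the gas phase of path 2 and that of path 1 lie 0.9 kcal/mol apart, which counts as about the same. Path 1 and path 2 lie too close to name a winner.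

How far have the forming bonds come at each saddle point? The bond orders are of Wiberg's kind, in the IAO basis, at B3LYP-D3(BJ)/def2-SVP. Path 1 pairs N1 with C7 and N4 with C9. N1-C7 has made 21% of its change in bond order at the transition state of path 1, and N4-C9 has made 21% of its change in bond order. At the transition state of path 1, N4-C9 and N1-C7 are about equally far along.

Path 2 pairs N1 with C9 and N4 with C7. N1-C9 has made 20% of its change in bond order at the transition state of path 2, and N4-C7 has made 23% of its change in bond order. In the calculation, N4-C7 and N1-C9 are about equally far along at the transition state of path 2.

How do the two saddle points compare as a pair? The mean share of their change in bond order that the two forming bonds have made at the transition state of path 1, 21%, and that at the transition state of path 2, 22%, are about the same. On the position along the path, the transition state is early in both paths. Now the balance within each pair of forming bonds: the synchronicity at the transition state of path 2, 0.94, is smaller than that at the transition state of path 1, 1.00.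

The last questions concern the two ends of the energy account. For the two products, the reaction energy in electronic energy between the separate, relaxed molecules of the two sides at ωB97M-V/def2-TZVP//B3LYP-D3(BJ)/def2-SVP in the gas phase on path 2, -74.5 kcal/mol, is higher than that on path 1, -75.9 kcal/mol. One further pair of barriers remains: the barrier in electronic energy above the separated molecules at B3LYP-D3(BJ)/def2-SVP in the gas phase on path 1, 12.9 kcal/mol, and that on path 2, 13.4 kcal/mol, are about the same.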